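Let us put the step on the board: `C[N+:8](=[CH2:5])[N-:4]C(=O)C(F)(F)F.C/[CH:7]=[CH:9]\CC#N>>C[N:8]1[CH2:5][C@H:9](CC#N)[C@H:7](C)[N:4]1C(=O)C(F)(F)F`.

The forecaster's first thought was that the two new bonds should form out of step. The forecaster mistook C5 for the stronger nucleophilic end of the three-atom unit, reasoning that the negative charge on N4 should drain into the carbonyl of the trifluoroacetyl group, but in an azomethine imine the nucleophilic end is the terminal nitrogen, here N4. It reasoned that a methyl on C7 and a cyanomethyl on C9 would leave the alkene with little bias of its own. The forecaster expected C5-C9 to be the shorter contact at the transition state, with N4-C7 the longer one. The forecaster reasoned that an unactivated internal alkene should be a weak partner for this acyl-stabilised nitrogen unit. It guessed a figure for the free-energy climb from the complex of the two partners. The forecaster pictured the transition state sitting centrally between reactants and product.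

As drawn, from left to right, this step is a 1,3-dipolar cycloaddition of an azomethine imine to an alkene.

Partner A is `[CH2:5]=[N+:8](C)[N-:4]C(=O)C(F)(F)F`, which bears N4, C5 and N8, and partner B is `C/[CH:7]=[CH:9]\CC#N`, which bears C7 and C9.

Now we read the drawing slowly. The product on the board carries a five-membered ring with two neighbouring nitrogens. N4 keeps the trifluoroacetyl group and N8 keeps its methyl group. On the carbon side, C7 carries a methyl group and C9 carries the cyanomethyl group. C5-C9 forms and N4-C7 forms. C5-N8 drops to a single bond, and C9-C7 drops to a single bond. Along the path the bonds change in one stage.

We go to the exo transition state and look at the carbon-carbon contact, where the optimised structure has C5-C9 at 2.14 Å at the transition state. The forecast of 2.15 Å for C5-C9 came out 0.01 Å too long, which counts as a hit. On the nitrogen side of the ring we read N4-C7 at 2.34 Å. The forecast of 2.40 Å for N4-C7 came out 0.06 Å too long, which counts as a hit. For comparison we write the finished ring beside them, with C5-C9 at 1.54 Å at the product end of the path and N4-C7 at 1.48 Å.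

We now ask how much of each bond exists at the saddle point, and the bond orders are of Wiberg's kind, in the IAO basis and the charges are IAO charges, at B3LYP-D3(BJ)/def2-SVP. The two new bonds carry a C5-C9 bond order of 0.40 at the transition state and an N4-C7 bond order of 0.25. The two double bonds of the drawing carry a C5-N8 bond order of 1.39 and a C9-C7 bond order of 1.50. Written as progress, C5-C9 has made 40% of its change in bond order, and N4-C7 has made 27% of its change in bond order. The two forming bonds have made 33% of their change in bond order on average. The computed structure also has a synchronicity of 0.79 at the transition state. The blind forecast that the transition state would be central does not hold: the transition state is early.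

Charge moves across the pair at this point: partner A has taken up 0.07 e of charge at the transition state, and partner B has given up 0.07 e of charge at the transition state.

We turn to energies, where energies are given in free energy (harmonic, 1 M) at ωB97M-V/def2-TZVP//B3LYP-D3(BJ)/def2-SVP in the gas phase and a barrier is counted from the complex of the two partners, unless something else is named. The frontier orbitals go on the board next. The gap from the HOMO of partner A to the LUMO of partner B at B3LYP-D3(BJ)/def2-SVP, 6.6 eV, is larger than the gap from the HOMO of partner B to the LUMO of partner A at B3LYP-D3(BJ)/def2-SVP, 5.0 eV.

What does it cost to bend each molecule into its saddle-point shape? The electronic distortion energy of partner A at B3LYP-D3(BJ)/def2-SVP in the gas phase, 15.8 kcal/mol, is larger than that of partner B, 9.2 kcal/mol. Then we write the whole balance for the two distorted molecules. The 15.8 kcal/mol of electronic energy to distort partner A, the 9.2 kcal/mol of electronic energy to distort partner B and the electronic interaction energy of -21.9 kcal/mol between them add up to the barrier of 3.1 kcal/mol in electronic energy above the separated molecules at B3LYP-D3(BJ)/def2-SVP in the gas phase.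

Beyond the saddle point the path ends in the ring, with a reaction energy of -26.8 kcal/mol at ωB97M-V/def2-TZVP//B3LYP-D3(BJ)/def2-SVP in the gas phase, in free energy (harmonic, 1 M), between the minima at the two ends of the path.

That leaves the climb itself. The calculation gives a barrier of 20.2 kcal/mol at ωB97M-V/def2-TZVP//B3LYP-D3(BJ)/def2-SVP in the gas phase, in free energy (harmonic, 1 M), above the complex of the two partners. The blind forecast of 25.0 kcal/mol for the barrier in free energy (harmonic, 1 M) above the complex of the two partners at ωB97M-V/def2-TZVP//B3LYP-D3(BJ)/def2-SVP in the gas phase came out 4.8 kcal/mol too high.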